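`O=C(C(F)(F)F)[C:1]1=[CH:8][CH2:3][O:2][S@:4](=O)[CH2:9]1`

The six-membered ring of the reactant carries a trifluoroacetyl group on C1, an alkene carbon double-bonded to C8. The methylene C9 stands between C1 and S4, the methylene C3 stands between C8 and O2, and S4 bears a second oxygen outside the ring. The step as drawn is `O=C(C(F)(F)F)[C:1]1=[CH:8][CH2:3][O:2][S@:4](=O)[CH2:9]1>>O=C(C(F)(F)F)[C:1]([CH:8]=[CH2:3])=[CH2:9].O=[S:4]=[O:2]`. As drawn, from left to right, this step is a retro-hetero-Diels-Alder loss of sulfur dioxide from a sultine to a diene. C9-S4 breaks and C3-O2 breaks. C1-C8 drops to a single bond, C9-C1 rises to a double bond, C8-C3 rises to a double bond, and O2-S4 rises to a double bond.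

From the structures one would expect this ring to be thermally fragile and sulfur dioxide to be a very stable small molecule to lose. The forecaster reasoned that a ring of this size should fragment readily on heating. It expected the trifluoroacetyl group to stabilise the product by conjugation with the new diene. The forecaster judged that losing two single bonds for two new pi bonds should cost energy. The forecaster concluded that the step should be close to thermoneutral and slightly uphill.

How high is the climb to the saddle point? Barriers are counted from the reactant at its lowest located minimum; unless something else is named they are given in electronic energy, in the gas phase, at ωB97M-V/def2-TZVP//B3LYP-D3(BJ)/def2-SVP. The endo saddle point, whose reacting atoms form a ring of six, stands at a 29.4 kcal/mol barrier in electronic energy above the reactant at its lowest located minimum at ωB97M-V/def2-TZVP//B3LYP-D3(BJ)/def2-SVP in the gas phase. The blind forecast of 26.0 kcal/mol for the barrier in electronic energy above the reactant at its lowest located minimum at ωB97M-V/def2-TZVP//B3LYP-D3(BJ)/def2-SVP in the gas phase came out 3.4 kcal/mol too low.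

The bare electronic figure is only the first kind of energy. The first correction gives a 27.5 kcal/mol barrier in electronic energy with zero-point energy above the reactant at its lowest located minimum at ωB97M-V/def2-TZVP//B3LYP-D3(BJ)/def2-SVP in the gas phase. The enthalpy of activation is the enthalpy difference between saddle point and reactant, which contains the electronic energy, the zero-point energy and the thermal terms. That quantity comes to a 27.7 kcal/mol barrier in enthalpy above the reactant at its lowest located minimum at ωB97M-V/def2-TZVP//B3LYP-D3(BJ)/def2-SVP in the gas phase. The step to free energy yields a 27.4 kcal/mol barrier in free energy (harmonic, 1 M) above the reactant at its lowest located minimum at ωB97M-V/def2-TZVP//B3LYP-D3(BJ)/def2-SVP in the gas phase. The treatment of the low modes yields a 27.4 kcal/mol barrier in free energy (low modes after Grimme, 1 M) above the reactant at its lowest located minimum at ωB97M-V/def2-TZVP//B3LYP-D3(BJ)/def2-SVP in the gas phase.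

The saddle point can also be held fixed while the method changes. The barrier in electronic energy above the reactant at its lowest located minimum in the gas phase, always with the saddle point and the minima on both sides as optimised at B3LYP-D3(BJ)/def2-SVP, comes to 25.3 kcal/mol at B3LYP-D3(BJ)/def2-SVP, 23.8 kcal/mol at B3LYP-D3(BJ)/6-31G(d), 31.3 kcal/mol at PBE0-D3(BJ)/def2-SVP, 29.0 kcal/mol at ωB97X-D/def2-TZVP and 29.4 kcal/mol at ωB97M-V/def2-TZVP.

The solvent models come last. Going from the gas phase to the SMD (solvation model based on density) continuum model of toluene at B3LYP-D3(BJ)/def2-SVP, in electronic energy, moves the barrier, counted from the reactant at its lowest located minimum, by 0.6 kcal/mol, which counts as about the same. Going from the gas phase to the SMD (solvation model based on density) continuum model of acetonitrile at B3LYP-D3(BJ)/def2-SVP, in electronic energy, moves the barrier, counted from the reactant at its lowest located minimum, by 0.6 kcal/mol, which counts as about the same.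

The path ends with a reaction energy of 7.3 kcal/mol in electronic energy between the minima at the two ends of the path at ωB97M-V/def2-TZVP//B3LYP-D3(BJ)/def2-SVP in the gas phase. The diene and sulfur dioxide come to a reaction energy of 13.0 kcal/mol in electronic energy between the separate, relaxed molecules of the two sides at ωB97M-V/def2-TZVP//B3LYP-D3(BJ)/def2-SVP in the gas phase. The blind forecast of 3.0 kcal/mol for the reaction energy in electronic energy between the separate, relaxed molecules of the two sides at ωB97M-V/def2-TZVP//B3LYP-D3(BJ)/def2-SVP in the gas phase came out 10.0 kcal/mol too low.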